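`C=C/[CH:9]=[N+:2](/C)[O-:1].CC(C)(Br)[CH:8]=[O:7]`

The two reactions differ at one position: C9 carries a vinyl group in `C=C/[CH:9]=[N+:2](/C)[O-:1]` and a methyl group in `C/[CH:9]=[N+:2](/C)[O-:1]`. Everything else is common to both. N2 bears a methyl group and the formal positive charge, O1 sits on N2 with the formal negative charge, and the partner in each case is `CC(C)(Br)[CH:8]=[O:7]`, in which C8 is doubly bonded to O7 and joined to the carbon that bears the bromine. Drawn out, the vinyl member is `C=C/[CH:9]=[N+:2](/C)[O-:1].CC(C)(Br)[CH:8]=[O:7]>>C=C[C@@H:9]1[N:2](C)[O:1][C@H:8](C(C)(C)Br)[O:7]1` and the methyl member is `C/[CH:9]=[N+:2](/C)[O-:1].CC(C)(Br)[CH:8]=[O:7]>>CC(C)(Br)[C@@H:8]1[O:1][N:2](C)[C@H:9](C)[O:7]1`. Two bonds form, C9-O7 and O1-C8, and they close a five-membered ring of C9, N2, O1, C8 and O7; C9-N2 and O7-C8 each drop to a single bond. The varied group sits directly on C9, an atom that gains a bond in this step.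

What does exchanging vinyl for methyl do to the barrier? Is the effect confined to the bond at C9, or does it reach O1-C8 as well? And what happens to the charge on the two oxygens, O1 and O7?

Energies need a common footing before the two members can be set side by side: barriers are counted from the separated molecules; unless something else is named they are given in electronic energy, in the gas phase, at ωB97M-V/def2-TZVP//B3LYP-D3(BJ)/def2-SVP. In the calculation, going from the vinyl member to the methyl member lowers the barrier in electronic energy above the separated molecules at ωB97M-V/def2-TZVP//B3LYP-D3(BJ)/def2-SVP in the gas phase by 1.9 kcal/mol, from 7.7 kcal/mol to 5.8 kcal/mol. A second pair of barriers stands beside these: the barrier in electronic energy above the separated molecules at B3LYP-D3(BJ)/def2-SVP in the gas phase for the vinyl member, 8.5 kcal/mol, is higher than that for the methyl member, 4.6 kcal/mol.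

The transition states come next, and here charges are IAO charges and bond orders are Wiberg bond orders in the IAO basis, at B3LYP-D3(BJ)/def2-SVP. The group stands on C9. The bond to examine next is C9-O7, the new link to that very atom. C9-O7 at the transition state of the vinyl member, 2.07 Å, is longer than that bond at the transition state of the methyl member, 1.99 Å. Across the new ring lies O1-C8, the bond between the oxygen on N2 and the carbonyl carbon. O1-C8 at the transition state of the methyl member, 1.82 Å, is longer than that bond at the transition state of the vinyl member, 1.69 Å. Within the vinyl member the two new bonds can be set against each other: O1-C8 at the transition state of the vinyl member, 1.69 Å, is shorter than C9-O7, 2.07 Å, and at the transition state of the vinyl member, O1-C8 is further along than C9-O7. The methyl member has its own pair: O1-C8 at the transition state of the methyl member, 1.82 Å, is shorter than C9-O7, 1.99 Å. Along the path as a whole, the transition state is central in both members.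

Where does each step end? The two products carry the same ring, and the reaction energy in electronic energy between the separate, relaxed molecules of the two sides at ωB97M-V/def2-TZVP//B3LYP-D3(BJ)/def2-SVP in the gas phase for the methyl member, -23.3 kcal/mol, is lower than that for the vinyl member, -19.5 kcal/mol.

Back at the transition states, the atoms that take up the new bonds can be compared by charge. For the two carbons, the two members are about the same in the charge on C9 and the charge on C8, all at the transition state. The oxygen O7, which joins C9, comes next: the charge on O7 at the transition state of the vinyl member, -0.53 e, is more negative than that at the transition state of the methyl member, -0.50 e. O1, which joins C8, remains: the charge on O1 at the transition state of the methyl member, -0.42 e, is more negative than that at the transition state of the vinyl member, -0.38 e.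

Does the charge on O1 go along with the barrier here?

In this pair the lower barrier in electronic energy above the separated molecules at ωB97M-V/def2-TZVP//B3LYP-D3(BJ)/def2-SVP in the gas phase goes with the more negative charge on O1 at the transition state.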